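In the step `C[C:2]1(C)[CH:4]=[CH:3][CH:8]=[C:1](C=O)[S:5]1>>C[C:2](C)=[CH:4]/[CH:3]=[CH:8]\[C:1](C=O)=[S:5]`, which bonds change, and between which labelled atoms?

Two methyl groups sit on C2, the saturated ring carbon bonded to S5, and a formyl group sits on C1, the other ring carbon bonded to S5. The step drawn here, read from left to right, is a six-electron ring opening of a 2H-thiopyran, in which the bond from sulfur to the saturated ring carbon breaks, to an open-chain thiocarbonyl compound with a cis middle double bond. The reactant has a six-membered ring of S5, C2, C4, C3, C8 and C1, with double bonds at C4-C3 and C8-C1 and one hydrogen on each of C4, C3 and C8. S5-C2 breaks, the one bond lost outright, and no pair of unbonded atoms becomes bonded. S5-C1 rises to a double bond, and C8-C1 drops to a single bond. C3-C8 rises to a double bond, and C4-C3 drops to a single bond. C2-C4 rises to a double bond. The open chain has S5 at one end, bonded to C1 alone, and C2 toward the other as an alkene carbon bearing two methyl groups. C1 is now a thiocarbonyl carbon with the formyl group and C8 as its other neighbours.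

B3LYP-D3(BJ)/def2-SVP for energies, geometries and harmonic frequencies alike, an ideal gas at 298.15 K and 1 atm; in this class one molecule passes through the saddle point, and barriers count from the reactant at its lowest located minimum. Zero-point energy, thermal enthalpy and entropy all change on the way up; the first two changes, and minus the temperature times the third, make the electronic barrier a free energy of activation. This step's barrier is 23.8 kcal/mol in electronic energy and 22.1 kcal/mol in free energy: a correction of -1.7 kcal/mol. The entropy term alone comes to -0.4 kcal/mol: a single molecule keeps its translation and nearly all its rotation on the way to the saddle point. The median of the corrections over 290 counted steps of this class is -1.6 kcal/mol; between -2.0 kcal/mol and -1.2 kcal/mol lie four of five; the step told here lies inside that range. Take 1.6 kcal/mol off a further step's electronic barrier to estimate its barrier in free energy; of the class's counted steps at least four in five lay within the margin, 0.4 kcal/mol. For this step the median correction gives 22.2 kcal/mol, the computed barrier 22.1 kcal/mol: a gap of 0.1 kcal/mol, inside the margin. B3LYP-D3(BJ)/def2-SVP puts this step's electronic barrier too low: on the same geometries ωB97M-V/def2-TZVP gives 31.6 kcal/mol.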